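`NC=[N+:4]=[CH-:1].[H][H]`

Three atoms make up the ring in which the bonds change at the saddle point: C1, Ha and Hb. What has to be known before any energy is asked for? The structures come ahead of everything else. The reaction is `NC=[N+:4]=[CH-:1].[H][H]>>N/C=[N:4]\[CH3:1]`. In `NC=[N+:4]=[CH-:1]` the terminal carbon C1 carries a formal negative charge and one hydrogen, and its neighbour N4 carries a formal positive charge. The partner is the hydrogen molecule, `[H][H]`. In the product `N/C=[N:4]\[CH3:1]` the carbon C1 holds both Ha and Hb and has become a methyl group on N4, with all formal charges gone. The bond list can be read straight from that. C1-Ha forms. C1-Hb forms. Ha-Hb breaks. C1-N4, drawn double in the reactant, drops to a single bond. Both hydrogen atoms end on the same carbon, so the ring of reacting atoms has only three members.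

How high is the saddle point, and from where is its height counted? A barrier means nothing until its convention is fixed: the level is B3LYP-D3(BJ)/def2-SVP in the gas phase and the energies are given in electronic energy, unless something else is named; a barrier is counted from the separated molecules. On its own geometries the calculation gives a 10.6 kcal/mol barrier in electronic energy above the separated molecules at B3LYP-D3(BJ)/def2-SVP in the gas phase.

What does that number owe to the dispersion term? Here the calculation gives a separate answer: at B3LYP-D3(BJ)/def2-SVP, in electronic energy, the D3(BJ) dispersion term lowers the barrier, counted from the separated molecules, by 2.1 kcal/mol. With the term left out, the same functional and basis set give a 12.7 kcal/mol barrier in electronic energy above the separated molecules at B3LYP/def2-SVP//B3LYP-D3(BJ)/def2-SVP in the gas phase.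

How does the number move when functional and basis set are both exchanged? For one such exchange the calculation finds that going from B3LYP-D3(BJ)/def2-SVP to M06-2X/def2-TZVP//B3LYP-D3(BJ)/def2-SVP, in electronic energy in the gas phase, raises the barrier, counted from the separated molecules, by 7.6 kcal/mol. The height itself is then an 18.3 kcal/mol barrier in electronic energy above the separated molecules at M06-2X/def2-TZVP//B3LYP-D3(BJ)/def2-SVP in the gas phase.

And what of the remaining functional? For it the calculation finds that going from B3LYP-D3(BJ)/def2-SVP to ωB97M-V/def2-TZVP//B3LYP-D3(BJ)/def2-SVP, in electronic energy in the gas phase, raises the barrier, counted from the separated molecules, by 5.0 kcal/mol. The height there is a 15.6 kcal/mol barrier in electronic energy above the separated molecules at ωB97M-V/def2-TZVP//B3LYP-D3(BJ)/def2-SVP in the gas phase.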